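`CC[CH:9]=[N+:7]=[N-:6].NC(=O)[CH:8]=[CH2:4]`

Two bonds to make: C9-C8 and N6-C4, in `CC[CH:9]=[N+:7]=[N-:6].NC(=O)[CH:8]=[CH2:4]>>CC[C@@H:9]1[N:7]=[N:6][CH2:4][C@@H:8]1C(N)=O`. The step drawn here, read from left to right, is a 1,3-dipolar cycloaddition of a diazo compound to an alkene. No bond breaks outright. C9-N7 drops to a single bond, and C8-C4 drops to a single bond as well. Left side, the diazo compound `CC[CH:9]=[N+:7]=[N-:6]`: C9 carries an ethyl group and one hydrogen, N7 in the middle of the chain has the formal plus charge, and the terminal N6 has the formal minus charge. Its partner is acrylamide, `[CH2:4]=[CH:8]C(N)=O`: C8 carries the carboxamide group and one hydrogen, and C4 is the methylene end with two hydrogens. Right side, one molecule, `CC[C@@H:9]1[N:7]=[N:6][CH2:4][C@@H:8]1C(N)=O`: a pyrazoline, with a five-membered ring built from three atoms of the diazo compound and two of the alkene. The ring runs C9, N7, N6, C4, C8 and back to C9. N7 and N6 carry no formal charge on this side, and a double bond joins them. C4 is now a ring methylene between N6 and C8. The ethyl group on C9 and the carboxamide group on C8 stand on neighbouring ring carbons, and both of these carbons are drawn as stereocentres, each with one hydrogen. By reaction energy is meant the difference between the separate, relaxed molecules of the two sides; the geometries come from B3LYP-D3(BJ)/def2-SVP and stay the same at both levels; electronic energies in the gas phase are used throughout. From B3LYP-D3(BJ)/def2-SVP to ωB97M-V/def2-TZVP this step's reaction energy goes from -35.7 kcal/mol to -40.6 kcal/mol; that is a shift of -4.9 kcal/mol. In this class, with 719 steps counted, the shift has a median of -5.9 kcal/mol, eight of ten from -7.4 kcal/mol to -4.4 kcal/mol; this step, one of those counted, lies inside that span. Given a further step of the class, take 5.9 kcal/mol off the value at B3LYP-D3(BJ)/def2-SVP, and the result estimates its reaction energy at ωB97M-V/def2-TZVP, with a margin of 1.5 kcal/mol, as far as that span reaches from the median; it is the shift's spread that the margin measures: how near either level comes to the true value is another matter. Applied to this step, the rule turns -35.7 kcal/mol into -41.6 kcal/mol (less 5.9 kcal/mol); the calculation at ωB97M-V/def2-TZVP has -40.6 kcal/mol; 1.0 kcal/mol apart, inside the margin.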